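On seeing the structures, the forecaster thought of a four-centre fragmentation. The reactant is `C=[C:7](C#N)[CH2:4][O:1][C:3](N)=O`, and the products are `[O:1]=[CH2:4]` and `C=[C:7](C#N)[C:3](N)=O`. Read off the drawn structures, two bonds break, C3-O1 and C4-C7, and one new bond, C3-C7, forms. The bond C4-O1 is drawn single in the reactant and rises to a double bond in the small product. The four reacting atoms C3, O1, C4 and C7 make up a ring of four at the saddle point, and no hydrogen changes its place between the two sides.

The forecaster reasoned that a ring of four reacting atoms gives poor overlap between the breaking and the forming bonds, so that the barrier should be high. It reasoned that the cyano group on C7 and the amide nitrogen on C3 would ease the shift of C3 somewhat. The forecaster judged the two sides to be roughly balanced in their bonds, and it expected no strong driving force. The forecaster concluded that the transition state should therefore be central, with both breaking bonds expected to be stretched but not severed. For the lengths, the forecaster argued that C3-O1 is polar and short in the reactant and should be stretched to the smaller of the two values. It expected C4-C7 to reach the greater one, with the new contact thought to be only partly made.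

What the calculation shows at the saddle point comes next, geometry before energy. The four-membered ring has lengths of 2.12 Å for C3-C7 and 1.98 Å for C4-C7 and 1.97 Å for C3-O1 at the transition state. A word on definitions is needed before the electronic picture: bond orders are Wiberg bond orders in the IAO basis and charges are IAO charges, at B3LYP-D3(BJ)/def2-SVP on the data set's geometries. The calculation gives C3-C7 with a bond order of 0.30 at the transition state, C4-C7 with a bond order of 0.44 and C3-O1 with a bond order of 0.30. The fourth side of the ring appears as C4-O1 with a bond order of 1.39. On how far each bond has changed: C3-C7 has made 32% of its change in bond order, and C4-C7 has made 55% of its change in bond order. For the carbon-oxygen bond that breaks, C3-O1 has made 70% of its change in bond order. Across the set, the three forming and breaking bonds have made 52% of their change in bond order on average. The charges in the ring include a charge of 0.55 e on C3 and a charge of -0.50 e on O1.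

The energies need their convention: barriers are counted from the reactant as the data set optimised it on its own; unless something else is named they are given in electronic energy, in the gas phase, at B3LYP-D3/TZVP. The RGD1 data set gives the energies, at B3LYP-D3/TZVP; ours, on the set's geometries, are the bond orders and charges, at B3LYP-D3(BJ)/def2-SVP; the set assigned the saddle point to this reaction with a trained classifier, and it reports no path followed from it at a DFT level. The calculation gives a barrier of 91.1 kcal/mol in electronic energy at B3LYP-D3/TZVP in the gas phase (above the reactant as the data set optimised it on its own). Between the two sides it gives a reaction energy in electronic energy at B3LYP-D3/TZVP in the gas phase (between the molecules of the two sides, each as the data set optimised it on its own) that comes to 23.1 kcal/mol. At this level, the calculation puts the separate products further uphill than the forecaster's guess of roughly balanced sides. For the back reaction it gives a 68.0 kcal/mol reverse barrier in electronic energy at B3LYP-D3/TZVP in the gas phase (above the separate products, each as the data set optimised it on its own).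

The verdicts can now be taken item by item. On the height of the barrier: the blind forecast of 62.0 kcal/mol for the barrier in electronic energy at B3LYP-D3/TZVP in the gas phase (above the reactant as the data set optimised it on its own) lies 29.1 kcal/mol under the calculated value. On the position of the saddle point: the blind forecast that the transition state would be central holds: this is a central transition state. On the carbon-carbon bond that breaks: the blind forecast of 2.10 Å for C4-C7 at the transition state is 0.12 Å longer than the calculated value and counts as a hit. On the carbon-oxygen bond that breaks: the forecast of 1.95 Å for C3-O1 is 0.02 Å shorter than the calculated value and counts as a hit.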